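Note to self, start with the drawing and what sits on or next to the reacting atoms: `C[c:8]1[n:2][cH:3][cH:5][n:6][n:11]1.CC(=O)N[CH:7]=[CH2:10]>>CC(=O)N[C@@H:7]1[C@H:5]2[CH:3]=[N:2][C@:8](C)([N:11]=[N:6]2)[CH2:10]1`. There is a methyl group on C8 and an acetylamino group on C7. As drawn, from left to right, this step is a Diels-Alder reaction of an azine with an alkene.

The azine `C[c:8]1[n:2][cH:3][cH:5][n:6][n:11]1` is a six-membered ring with three nitrogens. Going round it: C8, N2, C3, C5, N6, N11, and back to C8. C8 carries the methyl group and stands between N2 and N11, so both its ring neighbours are nitrogens and it has no hydrogen. C5 carries one hydrogen, and its ring neighbours are C3 and N6. C3 carries one hydrogen as well. C8 and C5 are opposite each other in the ring, with N2 and C3 on one side and N11 and N6 on the other.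

The alkene `CC(=O)N[CH:7]=[CH2:10]` has two very different ends. C7 carries one hydrogen and the amide nitrogen, which bears the acetyl group and a hydrogen of its own. C10 is a methylene end with two hydrogens and nothing else.

Two bonds form, C8-C10 and C5-C7, so the methyl-bearing ring carbon joins the methylene end, and C5 joins the carbon with the acetylamino group. C10-C7 drops to a single bond. In the old ring, N11-N6 rises to a double bond and N2-C3 rises to a double bond, while C8-N11, N6-C5, C8-N2 and C3-C5 each drop to a single bond.

The product `CC(=O)N[C@H:7]1[CH2:10][C@:8]2(C)[N:2]=[CH:3][C@H:5]1[N:6]=[N:11]2` is bicyclic: C5 and C8 are bridgeheads joined by three bridges of two atoms each, namely C3 and N2, N6 and N11, C7 and C10. C8 now bears the methyl group, N2, N11 and C10; C5 bears its hydrogen, C3, N6 and C7.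

Both barriers count from the separated molecules, at B3LYP-D3(BJ)/def2-SVP, with geometries and harmonic frequencies of that level, as ideal gases at 298.15 K and 1 atm each; in this class two molecules meet at the saddle point. A Gibbs free energy of activation adds to the electronic barrier the changes in zero-point energy, thermal enthalpy and, times minus the temperature, entropy. In electronic energy 15.4 kcal/mol, in free energy 31.6 kcal/mol: this reaction's correction comes to +16.2 kcal/mol. By itself the entropy term is +15.4 kcal/mol: two molecules that moved freely are one unit at the saddle point, and that motion is now vibration. 223 reactions counted for the class: a median correction of +16.0 kcal/mol, four in five between +15.1 kcal/mol and +17.0 kcal/mol; here it lies inside that range. For a further reaction of the class: its electronic barrier plus 16.0 kcal/mol, margin 1.0 kcal/mol: enough in at least four of five counted reactions. Here: 31.4 kcal/mol by the sum, 31.6 kcal/mol by the calculation: 0.2 kcal/mol apart, inside the margin.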